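Start with the drawing: `Clc1ccccc1[C:6](=[CH2:9])/[CH:4]=[CH:1]\[CH3:5]>>Clc1ccccc1/[C:6]([CH3:9])=[CH:4]/[CH:1]=[CH2:5]`. The left-hand side is a diene with an ortho-chlorophenyl group on C6. The chlorine stands on the ring carbon next to the one that carries C6. C6 also bears a methylene end, C9, joined to it by a double bond, and it is tied by a single bond to C4. C4 and C1 each carry one hydrogen and are joined by a double bond, and C1 holds a methyl group, C5. As drawn, C6 and C5 stand on the same side of the C1-C4 double bond, a cis arrangement. Reading along the chain gives five carbons, C5, C1, C4, C6 and C9, with the methyl group at one end and the methylene group at the other. No bond to the aryl ring or to chlorine appears among the changes.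

Now the right-hand side. C9 has become a methyl group and C5 a methylene end. C6 carries the aryl group and that methyl group, and as drawn the aryl group and C1 stand on opposite sides of the C4-C6 double bond. Set the two sides next to each other and one hydrogen has changed places: H5 leaves the methyl carbon C5 and arrives on the methylene carbon C9, at the other end of the chain. The double bonds shift with it. No carbon-carbon bond forms or breaks outright, and the carbon skeleton stays as drawn. What does it cost to carry H5 from one end of the chain to the other?

Energies are electronic, at B3LYP-D3(BJ)/def2-SVP; the barrier is counted from the minimum at the reactant end of the path; each number in a solvent rests on single points at the gas-phase geometries and is set against the gas phase; 0.5 kcal/mol or less counts as about the same. The hydrogen shift from the one diene to the other comes with a barrier of 31.7 kcal/mol in the gas phase. For acetonitrile, the conductor-like model lowers the barrier by 0.2 kcal/mol; SMD lowers it by 0.4 kcal/mol: both count as about the same as in the gas phase. For toluene, the conductor-like model lowers the barrier by 0.1 kcal/mol; SMD lowers it by 0.2 kcal/mol: both count as about the same as in the gas phase. Acetonitrile and toluene leave the barrier about where the other does, 0.1 kcal/mol apart, both in the conductor-like model. Charges are IAO charges. The named atoms are the five chain carbons C5, C1, C4, C6 and C9 and the hydrogen H5: H5-C9 forms, H5-C5 breaks, C5-C1 and C4-C6 each rise to a double bond, and C1-C4 and C6-C9 each drop to a single bond. The named atoms bear about as much charge, whatever its sign, at the transition state as at the reactant end of the path. In every 100 steps computed alike whose named atoms bear about as much charge, signs aside, at the transition state, acetonitrile in the conductor-like model lowers the barrier in 51, raises it in 16 and leaves it about the same in 33: this step belongs to the 33 with about the same barrier; in SMD acetonitrile leaves this step's barrier about the same.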